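`Clc1ccc(/[CH:1]=[S+:7]/[O-:9])cc1.C[C:4]#[CH:3]`

C1 of the sulfine carries a hydrogen and a chlorophenyl group, and a double bond joins it to S7, which bears the positive charge and the negatively charged oxygen O9. In the alkyne, C3 is the terminal carbon with its hydrogen, and C4 carries the methyl group. The two molecules react as drawn: `Clc1ccc(/[CH:1]=[S+:7]/[O-:9])cc1.C[C:4]#[CH:3]>>C[C:4]1=[CH:3][C@H:1](c2ccc(Cl)cc2)[S:7][O:9]1`. As drawn, from left to right, this step is a 1,3-dipolar cycloaddition of a sulfine (a thiocarbonyl oxide) to an alkyne. The new bonds C1-C3 and O9-C4 close a five-membered ring of C1, C3, C4, O9 and S7. C1-S7 drops to a single bond, and C3-C4 drops to a double bond.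

The forecaster reasoned that an alkyne would react less readily than an alkene because the pi bond being consumed would be stiffer. It judged that a sulfine would be a dipole of moderate reactivity. Conjugation of the chlorophenyl group with the dipole was thought to raise the barrier and reduce the energy released, since that conjugation would be lost at a tetrahedral C1. The forecaster argued that trading the carbon-sulfur pi bond and one alkyne pi bond for two sigma bonds should be strongly favourable. The weak sulfur-oxygen link of the ring and the closing of a five-membered ring should temper that gain.

Unless something else is named, an energy here is an electronic energy at ωB97M-V/def2-TZVP on geometries from B3LYP-D3(BJ)/def2-SVP in the gas phase, and a barrier is counted from the separated molecules. For the climb to the saddle point, the calculation arrives at a barrier in electronic energy above the separated molecules at ωB97M-V/def2-TZVP//B3LYP-D3(BJ)/def2-SVP in the gas phase that comes to 18.3 kcal/mol. The blind forecast of 22.0 kcal/mol for the barrier in electronic energy above the separated molecules at ωB97M-V/def2-TZVP//B3LYP-D3(BJ)/def2-SVP in the gas phase was 3.7 kcal/mol too high.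

The next kind of energy brings a barrier in electronic energy with zero-point energy above the separated molecules at ωB97M-V/def2-TZVP//B3LYP-D3(BJ)/def2-SVP in the gas phase that comes to 19.4 kcal/mol. Then comes a barrier in enthalpy above the separated molecules at ωB97M-V/def2-TZVP//B3LYP-D3(BJ)/def2-SVP in the gas phase that comes to 18.8 kcal/mol. The step to free energy gives a barrier in free energy (harmonic, 1 atm) above the separated molecules at ωB97M-V/def2-TZVP//B3LYP-D3(BJ)/def2-SVP in the gas phase that comes to 31.3 kcal/mol. Going from electronic energy to free energy (harmonic, 1 atm) at B3LYP-D3(BJ)/def2-SVP in the gas phase raises the barrier, counted from the separated molecules, by 13.0 kcal/mol. The treatment of the low modes yields a barrier in free energy (low modes after Grimme, 1 atm) above the separated molecules at ωB97M-V/def2-TZVP//B3LYP-D3(BJ)/def2-SVP in the gas phase that comes to 31.5 kcal/mol.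

For dissolved molecules, the standard state of a free energy is a fixed reference concentration of the solute, in place of the fixed reference pressure of a gas. On that footing the harmonic treatment yields a barrier in free energy (harmonic, 1 M) above the separated molecules at ωB97M-V/def2-TZVP//B3LYP-D3(BJ)/def2-SVP in the gas phase that comes to 29.4 kcal/mol. The low-mode treatment gives a barrier in free energy (low modes after Grimme, 1 M) above the separated molecules at ωB97M-V/def2-TZVP//B3LYP-D3(BJ)/def2-SVP in the gas phase that comes to 29.6 kcal/mol.

The path ends with a -48.7 kcal/mol reaction energy in electronic energy between the minima at the two ends of the path at ωB97M-V/def2-TZVP//B3LYP-D3(BJ)/def2-SVP in the gas phase. The same path has a -54.9 kcal/mol reaction energy in electronic energy between the minima at the two ends of the path at B3LYP-D3(BJ)/def2-SVP in the gas phase. The two sides show a -53.5 kcal/mol reaction energy in electronic energy between the separate, relaxed molecules of the two sides at ωB97M-V/def2-TZVP//B3LYP-D3(BJ)/def2-SVP in the gas phase. The blind forecast of -36.0 kcal/mol for the reaction energy in electronic energy between the separate, relaxed molecules of the two sides at ωB97M-V/def2-TZVP//B3LYP-D3(BJ)/def2-SVP in the gas phase was 17.5 kcal/mol too high.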